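How do I read this step, bond by bond, when a ketene meets an aldehyde?

Start from the drawing: `O=[C:8]=[CH:2]Cl.C1CC([CH:3]=[O:9])C1>>O=[C:8]1[C@H:2](Cl)[C@@H:3](C2CCC2)[O:9]1`. The step drawn here, read from left to right, is a [2+2] cycloaddition of a ketene with a carbonyl compound to a beta-lactone.

Take the groups at the reacting atoms, one molecule at a time. The ketene is `O=[C:8]=[CH:2]Cl`. C8 stands in the middle of its chain, with a double bond to the unlabelled oxygen on one side and a double bond to C2 on the other, and it bears nothing else. C2 carries one chlorine and one hydrogen. The partner is `C1CC([CH:3]=[O:9])C1`. Here C3 is the carbon of the aldehyde group: it has a double bond to O9, one hydrogen, and a cyclobutane ring as its third substituent. The ring carbon joined to C3 bears one hydrogen, and the other three ring carbons are methylene groups. O9 is bonded to C3 alone.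

Now read across the arrow. Two bonds form, both between the two molecules. C2-C3 forms, joining the chlorine-bearing carbon of the ketene to the aldehyde carbon. C8-O9 forms, joining the central carbon of the ketene to the aldehyde oxygen. C2-C8 drops to a single bond, and C3-O9 drops to a single bond. No bond breaks as drawn, and the cyclobutane ring stands unchanged on both sides.

The product is `O=[C:8]1[C@H:2](Cl)[C@@H:3](C2CCC2)[O:9]1`. New in it is a ring of four atoms, running C2, C3, O9, C8. C8 bears the outer oxygen, C2 the chlorine and a hydrogen, C3 a hydrogen and the cyclobutane ring, and C2 and C3 are now drawn as stereocentres.

B3LYP-D3(BJ)/def2-SVP, gas phase, for energies, geometries and harmonic frequencies alike; in this class two molecules meet at the saddle point, and both barriers count from the separated molecules. Added here is the change in zero-point energy, the energy that a molecule's vibrations keep even at absolute zero. 10.9 kcal/mol in electronic energy, 12.6 kcal/mol with zero-point energy: a correction of +1.7 kcal/mol. In the 380 reactions counted for this class the median correction is +1.6 kcal/mol, four in five from +1.2 kcal/mol to +1.9 kcal/mol. Adding 1.6 kcal/mol to the electronic barrier of each of these reactions gave the one with zero-point energy to within 0.4 kcal/mol in at least four cases in five: the margin to keep. This reaction's own sum, 12.5 kcal/mol, misses the computed 12.6 kcal/mol by 0.1 kcal/mol: inside the margin.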